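`[F:1][C:9][F:7].FC(F)(F)[C:2]#[C:3]Oc1ccccc1`

The carbene carbon C9 in `[F:1][C:9][F:7]` carries two fluorine atoms, F1 and F7, and is bonded to nothing else. The alkyne `FC(F)(F)[C:2]#[C:3]Oc1ccccc1` has its triple bond between C2 and C3. C2 bears a trifluoromethyl group, whose carbon is joined directly to C2. C3 bears a phenoxy group, and its oxygen atom links C3 to a six-membered carbon ring. Neither alkyne carbon bears hydrogen. The full reaction, with labels on the reacting atoms, is `[F:1][C:9][F:7].FC(F)(F)[C:2]#[C:3]Oc1ccccc1>>FC(F)(F)[C:2]1=[C:3](Oc2ccccc2)[C@@:9]1([F:1])[F:7]`. The step drawn here, read from left to right, is an addition of a singlet carbene to an alkyne (a cyclopropene forms). One molecule of each partner enters, and the product holds the atoms of both. The carbene contributes C9 to the new skeleton, and the alkyne contributes C2 and C3. Two bonds form, C9-C2 and C9-C3. They join C9 to two different alkyne carbons, one carrying the trifluoromethyl group and one carrying the oxygen of the phenoxy group. The triple bond C2-C3 becomes a double bond. What is new in the product `FC(F)(F)[C:2]1=[C:3](Oc2ccccc2)[C@@:9]1([F:1])[F:7]` is a three-membered ring of C2, C3 and C9, with the double bond between C2 and C3: C9 now bears F1, F7, C2 and C3, while C2 has the trifluoromethyl group and C3 the phenoxy group as their substituents on the ring. Geometries from B3LYP-D3(BJ)/def2-SVP; on them electronic energies in the gas phase, barriers from the separated molecules. 7.0 kcal/mol at B3LYP/def2-SVP, 2.4 kcal/mol at B3LYP-D3(BJ)/def2-SVP: this step's barrier moves by -4.6 kcal/mol between the two. In its class, 82 steps computed alike, the same change comes to -4.4 kcal/mol in the median and to between -5.2 kcal/mol and -3.6 kcal/mol in eight of ten: this step lies inside that span. In eight of ten or more of these steps the class's median, added to the barrier at B3LYP/def2-SVP, gave the barrier at B3LYP-D3(BJ)/def2-SVP to within 0.8 kcal/mol: on a next step of the class computed alike allow for that much. This step's own barriers, 7.0 kcal/mol at B3LYP/def2-SVP and 2.4 kcal/mol at B3LYP-D3(BJ)/def2-SVP, differ by 4.6 kcal/mol; with the median added the sum reads 2.6 kcal/mol and misses by 0.2 kcal/mol: within the allowance. This step is itself among the 82 steps counted.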